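`C[S@@H+:7][Si-:4](c1ccc(Br)cc1)c1ccc(Br)cc1`

Which bonds change in this step, what stands on each side of it, and what does the calculation give for the step?

The silicon atom Si4 bears two para-bromophenyl groups and the sulfur atom S7, and S7 bears a methyl group and the hydrogen H7, in the reaction as drawn: `C[S@@H+:7][Si-:4](c1ccc(Br)cc1)c1ccc(Br)cc1>>C[S:7][SiH:4](c1ccc(Br)cc1)c1ccc(Br)cc1`.

As drawn, from left to right, this step is a shift of a hydrogen from sulfur to silicon in the Lewis adduct of a silylene with a single thiol molecule, the second half of the insertion into the S-H bond, computed in the gas phase.

The molecule on the left, `C[SH+:7][Si-:4](c1ccc(Br)cc1)c1ccc(Br)cc1`, carries charges of both signs: S7 has a formal positive charge and Si4 a formal negative charge, and the molecule as a whole is neutral. S7 has three neighbours on this side: the methyl carbon, H7 and Si4. Si4 also has three neighbours: S7 and one ring carbon from each of the two aryl groups. Silicon holds no hydrogen on this side, and H7 is the one hydrogen on S7. Sulfur carries no aryl group, and silicon carries no alkyl group. The molecule on the right, `C[S:7][SiH:4](c1ccc(Br)cc1)c1ccc(Br)cc1`, has no formal charges; it is a silane with a methylthio group on silicon, bis(para-bromophenyl)(methylthio)silane. Here Si4 has four neighbours, namely the two ring carbons, S7 and the former H7, and S7 has two, the methyl carbon and Si4. The bond Si4-H7 is new on the product side, and the bond S7-H7 is gone. H7 passes from S7 to Si4 within the one molecule.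

The comparison is of electronic energies in the gas phase; a reaction energy is the difference between the reactant and the product, each at its lowest located minimum; one set of geometries, optimised at B3LYP-D3(BJ)/def2-SVP, serves both levels. From B3LYP-D3(BJ)/def2-SVP to ωB97M-V/def2-TZVP this step's reaction energy goes from -46.9 kcal/mol to -49.4 kcal/mol, a shift of -2.5 kcal/mol. Over 141 counted steps of this class, the shift has its median at -1.7 kcal/mol; -2.5 kcal/mol to -0.9 kcal/mol holds eight of ten; this step is among those counted and lies at the lower end of that span. For a further step in this class, its reaction energy at B3LYP-D3(BJ)/def2-SVP less 1.7 kcal/mol stands for the one at ωB97M-V/def2-TZVP, with a margin of 0.8 kcal/mol (how far that span reaches from its median); it is the shift's spread that the margin measures: how near either level comes to the true value is another matter. For this step the rule yields -46.9 kcal/mol less 1.7 kcal/mol, that is -48.6 kcal/mol; the calculation at ωB97M-V/def2-TZVP has -49.4 kcal/mol, a gap of 0.8 kcal/mol, inside the margin; the rule aside, 2.5 kcal/mol separates the value at B3LYP-D3(BJ)/def2-SVP from the value at ωB97M-V/def2-TZVP.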